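What has to change in `CC(=O)[CH:6]=[N+:9]=[N-:4].CS(=O)(=O)/[N:7]=[CH:1]/C>>CC(=O)[C@@H:6]1[N:9]=[N:4][N:7](S(C)(=O)=O)[C@H:1]1C`, and which atoms end up joined to which?

The bonds to be made are C6-C1 and N4-N7, and C6-N9 and C1-N7 each drops to a single bond. As drawn, from left to right, this step is a 1,3-dipolar cycloaddition of a diazo compound to an imine.

Take the left-hand molecule first. It is a diazo compound with a chain of three atoms, C6, N9 and N4; N9 carries the formal positive charge and N4, at the end of the chain, the formal negative charge. C6 bears one hydrogen and an acetyl group. The right-hand molecule is an imine: C1 bears one hydrogen and a methyl group, and N7 bears a methanesulfonyl group.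

On the product side stands one molecule with a ring of five atoms, in the order C6, N9, N4, N7, C1, with three nitrogens next to each other. No bond between two atoms is gone outright on this side. N9 and N4 are joined by a double bond and carry no formal charge. C6 and C1 are drawn as stereocentres, each with its configuration given.

All energies are electronic energies in the gas phase; reaction energies are differences between the separate, relaxed molecules of the two sides; the geometries come from B3LYP-D3(BJ)/def2-SVP and stay the same at both levels. This step's reaction energy reads -15.4 kcal/mol at B3LYP-D3(BJ)/def2-SVP and -8.1 kcal/mol at B3LYP-D3(BJ)/def2-TZVP, a shift of +7.3 kcal/mol. In this class, with 68 steps counted, the same change of level shifts the reaction energy by +6.8 kcal/mol in the median, by +5.6 kcal/mol to +8.4 kcal/mol in eight of ten; this step is among those counted and lies inside that span. As to a further step of the class, the estimate of the reaction energy at B3LYP-D3(BJ)/def2-TZVP is the value at B3LYP-D3(BJ)/def2-SVP plus 6.8 kcal/mol; 1.6 kcal/mol is the margin (how far that span reaches from its median); that margin is on the change of level alone. On this step: -15.4 kcal/mol plus 6.8 kcal/mol gives -8.6 kcal/mol; at B3LYP-D3(BJ)/def2-TZVP the calculation gives -8.1 kcal/mol, a gap of 0.5 kcal/mol, inside the margin. This step's reaction energy is better taken from ωB97M-V/def2-TZVP, which on the same geometries gives -17.5 kcal/mol.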